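The question is how high the barrier of the step `CC(=O)/[CH:7]=[N+:3](/C)[O-:8].c1coc(C[C:6]#[CH:4])n1>>CC(=O)[C@@H:7]1[N:3](C)[O:8][CH:4]=[C:6]1Cc1ncco1` stands at each of several levels of theory on one set of optimised structures, and what reaction energy each of these levels gives.

The ring of atoms in which the bonds change has five members at the transition state: C7, N3, O8, C4 and C6. As drawn, from left to right, this step is a 1,3-dipolar cycloaddition of a nitrone to an alkyne. On the left, C7 carries an acetyl group and a hydrogen and is double-bonded to N3. N3 carries a methyl group and O8, with a formal positive charge on N3 and a formal negative charge on O8. The second molecule ends in a triple bond between C6 and C4: C4 carries a hydrogen, and C6 carries a methylene group leading to a five-membered ring that holds oxygen and nitrogen. Two bonds form, C7-C6 and O8-C4. C7-N3 drops to a single bond, and C6-C4 drops to a double bond. The drawn product holds a five-membered ring, with the acetyl group on C7 and the methylene group on C6.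

The saddle point and the minima on both sides were optimised at B3LYP-D3(BJ)/def2-SVP in gas phase; every other level here is a single point on those geometries. What barrier does the geometry's own level give? What do the other levels give for the same saddle point? How far does each of them stand from the geometry's own level?

Unless something else is named, barriers are counted from the separated molecules and given in electronic energy, in the gas phase, at B3LYP-D3(BJ)/def2-SVP. The step has a barrier that comes to 4.2 kcal/mol above the separated molecules, in electronic energy at B3LYP-D3(BJ)/def2-SVP in the gas phase. The first single point yields a barrier that comes to 3.8 kcal/mol above the separated molecules, in electronic energy at B3LYP-D3(BJ)/6-31G(d)//B3LYP-D3(BJ)/def2-SVP in the gas phase. A further basis set yields a barrier that comes to 10.0 kcal/mol above the separated molecules, in electronic energy at B3LYP-D3(BJ)/def2-TZVP//B3LYP-D3(BJ)/def2-SVP in the gas phase. Turning to a different functional, the calculation arrives at a barrier that comes to 5.3 kcal/mol above the separated molecules, in electronic energy at M06-2X/6-31G(d)//B3LYP-D3(BJ)/def2-SVP in the gas phase. The next single point brings a barrier that comes to 7.9 kcal/mol above the separated molecules, in electronic energy at PBE0-D3(BJ)/def2-TZVP//B3LYP-D3(BJ)/def2-SVP in the gas phase. The final level in the series brings a barrier that comes to 10.2 kcal/mol above the separated molecules, in electronic energy at ωB97X-D/6-311+G(d,p)//B3LYP-D3(BJ)/def2-SVP in the gas phase.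

Now the reaction energies, in the same order of levels. The geometry's own level assigns the step a -50.7 kcal/mol reaction energy between the separate, relaxed molecules of the two sides, in electronic energy at B3LYP-D3(BJ)/def2-SVP in the gas phase. The first single point assigns a -52.1 kcal/mol reaction energy between the separate, relaxed molecules of the two sides, in electronic energy at B3LYP-D3(BJ)/6-31G(d)//B3LYP-D3(BJ)/def2-SVP in the gas phase. With the further basis set, the step has a -43.0 kcal/mol reaction energy between the separate, relaxed molecules of the two sides, in electronic energy at B3LYP-D3(BJ)/def2-TZVP//B3LYP-D3(BJ)/def2-SVP in the gas phase. The different functional comes with a -57.3 kcal/mol reaction energy between the separate, relaxed molecules of the two sides, in electronic energy at M06-2X/6-31G(d)//B3LYP-D3(BJ)/def2-SVP in the gas phase. The next single point brings a -52.2 kcal/mol reaction energy between the separate, relaxed molecules of the two sides, in electronic energy at PBE0-D3(BJ)/def2-TZVP//B3LYP-D3(BJ)/def2-SVP in the gas phase. The final level brings a -50.8 kcal/mol reaction energy between the separate, relaxed molecules of the two sides, in electronic energy at ωB97X-D/6-311+G(d,p)//B3LYP-D3(BJ)/def2-SVP in the gas phase.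

What remains is the distance of each barrier from the geometry's own level. For the first single point, set against B3LYP-D3(BJ)/def2-SVP, B3LYP-D3(BJ)/6-31G(d)//B3LYP-D3(BJ)/def2-SVP moves the barrier, counted from the separated molecules, by 0.4 kcal/mol: the two values count as about the same; both barriers are in electronic energy in the gas phase. For the further basis set, set against B3LYP-D3(BJ)/def2-SVP, B3LYP-D3(BJ)/def2-TZVP//B3LYP-D3(BJ)/def2-SVP raises the barrier, counted from the separated molecules, by 5.8 kcal/mol; both barriers are in electronic energy in the gas phase. For the different functional, set against B3LYP-D3(BJ)/def2-SVP, M06-2X/6-31G(d)//B3LYP-D3(BJ)/def2-SVP raises the barrier, counted from the separated molecules, by 1.1 kcal/mol; both barriers are in electronic energy in the gas phase. At the next single point, set against B3LYP-D3(BJ)/def2-SVP, PBE0-D3(BJ)/def2-TZVP//B3LYP-D3(BJ)/def2-SVP raises the barrier, counted from the separated molecules, by 3.7 kcal/mol; both barriers are in electronic energy in the gas phase. Finally, set against B3LYP-D3(BJ)/def2-SVP, ωB97X-D/6-311+G(d,p)//B3LYP-D3(BJ)/def2-SVP raises the barrier, counted from the separated molecules, by 6.0 kcal/mol; both barriers are in electronic energy in the gas phase.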